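A: We begin at the reactant end of the path. Here is the whole step, with the reactant on the left: `C[CH2:7]/[CH:6]=[N:3]\[C:1](ON)=[CH2:8]>>C[CH2:7][CH2:8][C:1](ON)=[N+:3]=[CH-:6]`.

B: Read the left side for me.

A: C1 carries an oxygen that bears an amino group. C1 is double-bonded to the terminal methylene C8 and single-bonded to N3. N3 is double-bonded to C6, and C6 holds one hydrogen and an ethyl group, attached through C7.

B: And the right side?

A: C7 is attached to C8, so the ethyl group has left C6 and C8 has become part of a propyl chain on C1. C7-C8 forms and C7-C6 breaks. C1-C8 drops to a single bond, and C1-N3 rises to a double bond. N3 carries a formal positive charge on the right, and C6, now terminal, a formal negative charge.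

B: So one carbon-carbon bond forms and another breaks, at the two ends of the chain C6, N3, C1, C8. What about the oxygen and its amino group?

A: They stay on C1, drawn alike on both sides.

B: On what terms do we count energies and bond orders?

A: Barriers are counted from the minimum at the reactant end of the path; unless something else is named they are given in electronic energy, in the gas phase, at B3LYP-D3(BJ)/def2-SVP. Also, the charges are IAO charges and the bond orders are of Wiberg's kind, in the IAO basis.

B: Take C7, the atom shared by both changing bonds. Where does it stand between C6 and C8?

A: In the calculation, at 50% of the stretch of the path in which the bonds change the electronic energy at B3LYP-D3(BJ)/def2-SVP in the gas phase is 87.2 kcal/mol above the minimum at the reactant end of the path, with C7-C8 at 2.20 Å (bond order 0.36), C7-C6 at 2.25 Å (0.53).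

B: Where does the transition state lie?

A: On the computed path, the transition state lies at 56% of the stretch of the path in which the bonds change. Judged by how far the bond changes have come, the transition state is central, and along the path the bonds change in one stage.

B: How high is it?

A: The computed climb comes out as a barrier of 88.5 kcal/mol in electronic energy above the minimum at the reactant end of the path at B3LYP-D3(BJ)/def2-SVP in the gas phase. Beside it stands a barrier of 91.5 kcal/mol in electronic energy above the minimum at the reactant end of the path at ωB97M-V/def2-TZVP//B3LYP-D3(BJ)/def2-SVP in the gas phase.

B: Stay with C7 and look past the transition state. What do C7-C8 and C7-C6 show there?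

A: Next on the path, at 76% of the stretch of the path in which the bonds change the electronic energy at B3LYP-D3(BJ)/def2-SVP in the gas phase is 79.0 kcal/mol above the minimum at the reactant end of the path, with C7-C8 at 1.93 Å (bond order 0.80), C7-C6 at 2.45 Å (0.16). The point at 76% of that stretch is not the path's end: its energy stands 50.2 kcal/mol above the minimum at the product end of the path. The calculation gives the step a reaction energy of 28.8 kcal/mol in electronic energy between the minima at the two ends of the path at B3LYP-D3(BJ)/def2-SVP in the gas phase.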